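`C/[N:5]=[N+:7](\C)[N-:3]C(=O)C(F)(F)F.C[CH:2]=[CH2:1]>>C[N:5]1[N:7](C)[N:3](C(=O)C(F)(F)F)[CH2:1][C@@H:2]1C`

`COC(=O)C[N-:3]/[N+:7](C)=[N:5]/C.C[CH:2]=[CH2:1]>>COC(=O)C[N:3]1[N:7](C)[N:5](C)[C@H:2](C)[CH2:1]1`

The pair shown is made of two reactions of a single class: each time, from left to right as drawn, a 1,3-dipolar cycloaddition of an azimine to an alkene.

In the trifluoroacetyl member and the (methoxycarbonyl)methyl member alike, the left-hand side holds two separate molecules: an azimine, with the nitrogen chain N5, N7, N3, and an alkene, whose double bond joins C1 and C2 and whose C2 bears a methyl group. In the azimine, N5 and N7 share a double bond and each bears a methyl group, N7 carries a formal positive charge and N3 a formal negative one. The right-hand side holds one molecule, a saturated ring of five atoms that runs N5, N7, N3, C1, C2 and back to N5, with no formal charges. Two bonds are new there: N5-C2 forms, and N3-C1 forms. N5-N7 drops to a single bond, and C2-C1 drops to a single bond. The one group that is changed stands on N3 on each side, directly on an atom whose bonds change. In the trifluoroacetyl member it is the trifluoroacetyl group, bonded to N3 through its carbonyl carbon. In the (methoxycarbonyl)methyl member it is the (methoxycarbonyl)methyl group, bonded to N3 through its methylene carbon, which carries the ester group.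

Only the level changes; the reaction energies stay electronic and in the gas phase; two reaction energies within 1.0 kcal/mol of each other are too close to call; otherwise the more negative one is named as the lower; structures are not part of the comparison: reactants and products are those optimised at B3LYP-D3(BJ)/def2-SVP for both levels; a reaction energy is, for both members, the difference between the separate, relaxed molecules of the two sides, left-hand side subtracted from right-hand side.

The trifluoroacetyl member has a reaction energy of -36.4 kcal/mol at B3LYP/def2-SVP, the (methoxycarbonyl)methyl member one of -25.3 kcal/mol, so that the trifluoroacetyl member lies 11.1 kcal/mol lower.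

Taken at B3LYP-D3(BJ)/def2-SVP, the reaction energy is -44.8 kcal/mol in the trifluoroacetyl member's case and -32.6 kcal/mol in the (methoxycarbonyl)methyl member's; the two differ by 12.2 kcal/mol, with the trifluoroacetyl member the lower.

The (methoxycarbonyl)methyl member's reaction energy less the trifluoroacetyl member's equals the energy of an exchange on paper, in which the (methoxycarbonyl)methyl member's reaction runs forwards and the trifluoroacetyl member's backwards.

The shifts from B3LYP/def2-SVP to B3LYP-D3(BJ)/def2-SVP are -8.4 kcal/mol (the trifluoroacetyl member) and -7.3 kcal/mol (the (methoxycarbonyl)methyl member); the difference between the two changes by 1.1 kcal/mol, from +11.1 kcal/mol to +12.2 kcal/mol.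

From 222 reactions of this class 300 pairs were formed and counted: the median sizes are 9.4 kcal/mol for the shift of a reaction energy and 0.5 kcal/mol for the change of a difference; in eight pairs out of ten the change stays at 1.1 kcal/mol or less; 228 pairs can be ranked at B3LYP/def2-SVP, and at B3LYP-D3(BJ)/def2-SVP the ranking is unchanged in 213, reversed in none and lost, as too close, in 15; this pair was itself counted for the class.

For one more pair from the class, estimate the difference at B3LYP-D3(BJ)/def2-SVP by the one at B3LYP/def2-SVP; eight times out of ten the two lie within 1.1 kcal/mol; in 213 of the 228 ranked pairs the lower member stays the same; one reaction energy alone shifts by 9.4 kcal/mol in the median, at least double the 0.5 kcal/mol of a difference; the counts compare one setting with the other and give no verdict on either level.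

The rule, applied to this pair, misses by 1.1 kcal/mol, within the 1.1 kcal/mol allowed; and the trifluoroacetyl member keeps the lower reaction energy from B3LYP/def2-SVP to B3LYP-D3(BJ)/def2-SVP.

How often such an estimate holds was counted on some computed cases of the class; for further cases it may hold less often.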